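What is the barrier of this rearrangement, and how much does its value depend on the calculation behind it?

In `C[C:1](=O)[CH:2](C)[CH:5]=[C:6]=O>>C[C:1](=O)[CH:5]1[C:6](=O)[CH:2]1C`, the bonds C2-C6 and C1-C5 have to form and the bond C2-C1 has to break. What is called its class here: steps of two public data sets, computed anew, whose bonds form, break and change in order between the same elements and in the same pattern as this one's.

Take the reactant atom by atom. It is one open-chain molecule. C1 is a ketone carbon: it carries a methyl group, a doubly bonded oxygen and a single bond to C2. C2 is a saturated carbon with one hydrogen and one methyl group, and its remaining bond goes to C5. C5 carries one hydrogen and is doubly bonded to C6. C6 carries no hydrogen; besides that double bond it has a double bond to oxygen. The stretch from C5 through C6 to that oxygen is a ketene, with C5 as its substituted end. Reactant and product are isomers, and every hydrogen stays on its carbon.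

Now the changes. C2-C1 is the bond that is lost, and with it the acetyl group, made up of C1, its methyl group and its oxygen, leaves C2. C1-C5 is the new bond that takes this group up. C2 keeps its hydrogen and its methyl group and gains C6 as a partner through the new bond C2-C6. C5-C6 drops to a single bond. C2 and C5 are bonded on both sides of the arrow, and C2-C6 closes a three-membered ring of C2, C5 and C6. The product is a cyclopropanone: C6 is the ring's carbonyl carbon, C5 carries the acetyl group and a hydrogen, and C2 carries the methyl group and a hydrogen.

Electronic energies in the gas phase, barriers from the minimum at the reactant end of the path; both levels on geometries from B3LYP-D3(BJ)/def2-SVP. This step's barrier reads 75.2 kcal/mol at M06-2X/def2-TZVP and 76.3 kcal/mol at ωB97M-V/def2-TZVP, a move by +1.1 kcal/mol. For that change the class's median is +0.8 kcal/mol over 256 steps computed alike; eight of ten lie between -0.4 kcal/mol and +2.1 kcal/mol; this step lies inside that span. What to allow for on a next step of this class computed alike: 1.3 kcal/mol around the barrier at M06-2X/def2-TZVP with the class's median added, as in eight of ten or more of these steps. For this step the sum is 76.0 kcal/mol and the barrier at ωB97M-V/def2-TZVP 76.3 kcal/mol: 0.3 kcal/mol apart, within the allowance; taken as it is, the barrier at M06-2X/def2-TZVP misses that at ωB97M-V/def2-TZVP by 1.1 kcal/mol; this step is itself among the 256 steps counted.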